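`CC(C)[C:4]1=[CH:2][C@H:9](C)[C:7](=[O:6])[CH2:1]1`

What happens to the loss of carbon monoxide from this ring ketone if the isopropyl group on C4 is swapped for a formyl group?

Let us begin with the drawings. The isopropyl member starts from `CC(C)[C:4]1=[CH:2][C@H:9](C)[C:7](=[O:6])[CH2:1]1` and the formyl member from `C[C@H:9]1[CH:2]=[C:4](C=O)[CH2:1][C:7]1=[O:6]`. Both are five-membered rings. C7 is the carbonyl carbon, bonded to O6, C1 and C9, and C9 carries a methyl group. The ring double bond runs from C2 to C4. In the step itself C1-C7 and C9-C7 break, and C7 leaves with O6 as carbon monoxide. C4-C1 and C9-C2 rise to double bonds, C7-O6 rises to a triple bond, and C2-C4 drops to a single bond. The group that varies sits on C4. That atom keeps both of its ring neighbours, and one of them, C1, is bonded to the departing C7.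

From these structures one would expect the group to act through the pi system developing across C1, C4, C2 and C9. The forecaster reasoned that the planar formyl group would delocalise that density and stabilise the transition state. The isopropyl group was thought to offer only weak stabilisation. The forecaster expected improved conjugation to give the formyl ring the lower barrier, and it guessed a size for the gap.

Barriers are counted from the reactant at its lowest located minimum; unless something else is named they are given in electronic energy, in the gas phase, at ωB97M-V/def2-TZVP//B3LYP-D3(BJ)/def2-SVP. The blind forecast that the formyl member would have the lower barrier holds: the barrier in electronic energy above the reactant at its lowest located minimum at ωB97M-V/def2-TZVP//B3LYP-D3(BJ)/def2-SVP in the gas phase for the formyl member, 52.9 kcal/mol, is lower than that for the isopropyl member, 55.7 kcal/mol. Now the size of the difference. The blind forecast of 1.5 kcal/mol for the gap by which the formyl member would lie below the other, both barriers taken in electronic energy above the reactant at its lowest located minimum at ωB97M-V/def2-TZVP//B3LYP-D3(BJ)/def2-SVP in the gas phase, came out 1.3 kcal/mol too small, which counts as a hit. Counted as one step from member to member, the barrier in electronic energy above the reactant at its lowest located minimum at ωB97M-V/def2-TZVP//B3LYP-D3(BJ)/def2-SVP in the gas phase of the isopropyl member lies 2.8 kcal/mol above that of the formyl member.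

How do the two transition states look? By bond order is meant the Wiberg bond order in the IAO basis, by charge the IAO charge, at B3LYP-D3(BJ)/def2-SVP. The transition state is central in both members. Start at C1, the ring neighbour of C4 that holds C7. C1-C7 at the transition state of the isopropyl member, 2.08 Å, is longer than that bond at the transition state of the formyl member, 1.93 Å. On the other side of C7 sits C9, bonded to C2 in the ring. C9-C7 at the transition state of the formyl member, 2.36 Å, is longer than that bond at the transition state of the isopropyl member, 2.13 Å. Within each member, the two bonds can be set against each other. C9-C7 at the transition state of the isopropyl member, 2.13 Å, is longer than C1-C7, 2.08 Å, and at the transition state of the isopropyl member, C9-C7 and C1-C7 are about equally far along. C1-C7 at the transition state of the formyl member, 1.93 Å, is shorter than C9-C7, 2.36 Å, and C9-C7 is further along than C1-C7 at the transition state of the formyl member.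

Then the charges on C1 and C9. The charge on C1 at the transition state of the formyl member, -0.25 e, is more positive than that at the transition state of the isopropyl member, -0.29 e, and the charge on C9 at the transition state of the formyl member, -0.10 e, and that at the transition state of the isopropyl member, -0.10 e, are about the same. At C7 the calculation has a charge of 0.20 e on C7 at the transition state of the isopropyl member beside a charge of 0.22 e on C7 at the transition state of the formyl member.

The step ends with a diene and carbon monoxide apart, the diene being `C=C(/C=C/C)C(C)C` for the isopropyl member and `C=C(C=O)/C=C/C` for the formyl member. The reaction energy in electronic energy between the separate, relaxed molecules of the two sides at ωB97M-V/def2-TZVP//B3LYP-D3(BJ)/def2-SVP in the gas phase for the formyl member, 24.5 kcal/mol, and that for the isopropyl member, 25.1 kcal/mol, are about the same. A second pair of barriers stands beside the first: the barrier in electronic energy above the reactant at its lowest located minimum at B3LYP-D3(BJ)/def2-SVP in the gas phase for the isopropyl member, 52.7 kcal/mol, is higher than that for the formyl member, 49.6 kcal/mol.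

Does the C9-C7 distance at the transition state go along with the barrier in this pair?

In this pair the lower barrier in electronic energy above the reactant at its lowest located minimum at ωB97M-V/def2-TZVP//B3LYP-D3(BJ)/def2-SVP in the gas phase goes with the longer C9-C7 distance at the transition state.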